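I start with the bonds at stake in `C[C:7](=[CH2:8])[N-:1][N+:5]#[C:9]c1ccccc1>>C[C:7]1=[N:1][N:5]=[C:9](c2ccccc2)[CH2:8]1`. C9-C8 has to form, and that is the one new bond as drawn. As drawn, no bond breaks. C7-C8 drops to a single bond. N1-C7 rises to a double bond. C9-N5 goes from triple to double as drawn. The methyl group stays on C7 and the phenyl group stays on C9. The product as drawn holds a five-membered ring with two nitrogens in it. I commit to that reading of the drawing. As drawn, from left to right, this step is a 1,5-electrocyclisation of an N-vinyl nitrile imine.

Now the open questions. How high is the saddle point between these two structures? Is that height one number, or several? Which way does each correction move it, and by how much? How far down does the product lie?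

I need a common footing before any number: energies are given in electronic energy at ωB97M-V/def2-TZVP//B3LYP-D3(BJ)/def2-SVP in the gas phase, unless something else is named, and a barrier is counted from the reactant at its lowest located minimum. I begin with the bare electronic energy. For the saddle point I write down a barrier in electronic energy above the reactant at its lowest located minimum at ωB97M-V/def2-TZVP//B3LYP-D3(BJ)/def2-SVP in the gas phase that comes to 13.6 kcal/mol. That is my reference, and each further kind of energy gets set beside it.

Next I add the zero-point term. With it in place, I get a barrier in electronic energy with zero-point energy above the reactant at its lowest located minimum at ωB97M-V/def2-TZVP//B3LYP-D3(BJ)/def2-SVP in the gas phase that comes to 12.9 kcal/mol. Enthalpy is the next kind. Here I note a barrier in enthalpy above the reactant at its lowest located minimum at ωB97M-V/def2-TZVP//B3LYP-D3(BJ)/def2-SVP in the gas phase that comes to 12.3 kcal/mol. Going from electronic energy to enthalpy at B3LYP-D3(BJ)/def2-SVP in the gas phase lowers the barrier, counted from the reactant at its lowest located minimum, by 1.3 kcal/mol.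

Now I turn to free energy, with every vibration treated as harmonic. I take a barrier in free energy (harmonic, 1 atm) above the reactant at its lowest located minimum at ωB97M-V/def2-TZVP//B3LYP-D3(BJ)/def2-SVP in the gas phase that comes to 14.2 kcal/mol. That kind of energy has a second standard state to check. Changing the standard state gives a barrier in free energy (harmonic, 1 M) above the reactant at its lowest located minimum at ωB97M-V/def2-TZVP//B3LYP-D3(BJ)/def2-SVP in the gas phase that comes to 14.2 kcal/mol.

The low modes are the next thing to change. Grimme's treatment places each vibration's entropy between that of a harmonic oscillator and that of a free rotor, the softer the vibration the closer to the rotor, and it leaves zero-point energy and enthalpy harmonic. With that treatment I have a barrier in free energy (low modes after Grimme, 1 atm) above the reactant at its lowest located minimum at ωB97M-V/def2-TZVP//B3LYP-D3(BJ)/def2-SVP in the gas phase that comes to 13.6 kcal/mol. Its counterpart at the other standard state is a barrier in free energy (low modes after Grimme, 1 M) above the reactant at its lowest located minimum at ωB97M-V/def2-TZVP//B3LYP-D3(BJ)/def2-SVP in the gas phase that comes to 13.6 kcal/mol.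

That leaves the question of where the step leads. The step has a reaction energy of -51.5 kcal/mol in electronic energy between the minima at the two ends of the path at ωB97M-V/def2-TZVP//B3LYP-D3(BJ)/def2-SVP in the gas phase. The same step shows a reaction energy of -40.3 kcal/mol in electronic energy between the minima at the two ends of the path at B3LYP-D3(BJ)/def2-SVP in the gas phase.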